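Three bonds have to change in `CC(C)(CC#N)[C:9]#[CH:2].C1CO[BH:5]O1>>CC(C)(CC#N)[C:9](=[CH2:2])[B:5]1OCCO1`: C9-B5 and C2-H5 have to form, and B5-H5 has to break.

The step drawn here, read from left to right, is a hydroboration of an alkyne by a free monomeric borane, boron and hydrogen adding to one side over four centres.

Take the left side first. The alkyne is `CC(C)(CC#N)[C:9]#[CH:2]`. Its triple bond joins C9 and C2. C2 is the end carbon and carries one hydrogen of its own. C9 is the inner carbon, and it is bonded to a carbon bearing two methyl groups and a methylene that holds the cyano group. The cyano group stands unchanged on both sides of the drawing.

The partner is `C1CO[BH:5]O1`. It is a five-membered ring of boron, two oxygens and two carbons. B5 stands in that ring between the two oxygens and holds H5. These two atoms are what the alkyne has to take up.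

On the right stands `CC(C)(CC#N)[C:9](=[CH2:2])[B:5]1OCCO1`. C9 now holds B5, with the ring intact. C2 holds the former H5 beside its own hydrogen, which makes a methylene end, and C9-C2 is drawn double. So boron goes to the inner carbon and the new hydrogen to the end carbon.

The path runs in one stage.

To follow that path, watch three contacts: C9-B5, C2-H5 and B5-H5. Each comes with a length and a bond order. Energies enter from here on, and unless something else is named, barriers are counted from the complex of the two partners and given in electronic energy, in the gas phase, at B3LYP-D3(BJ)/def2-SVP. Bond orders are Wiberg bond orders in the IAO basis and charges are IAO charges.

Start with C9-B5, the contact between the inner carbon and boron.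

4% of the way along the stretch of the path in which the bonds change, the electronic energy at B3LYP-D3(BJ)/def2-SVP in the gas phase lies 21.9 kcal/mol above the complex of the two partners; C9-B5 measures 2.38 Å (bond order 0.14), C2-H5 measures 2.30 Å (0.00), B5-H5 measures 1.20 Å (0.93).

Now look at B5-H5, the bond that has to break.

51% of the way along that stretch, the energy lies at 35.5 kcal/mol; C9-B5 measures 1.82 Å (bond order 0.47), C2-H5 measures 1.81 Å (0.11), B5-H5 measures 1.25 Å (0.73).

Where does the transition state lie? 54% of the stretch of the path in which the bonds change lies before the transition state.

How high does it stand? The calculation finds a barrier that comes to 35.9 kcal/mol above the complex of the two partners, in electronic energy at B3LYP-D3(BJ)/def2-SVP in the gas phase. Beside that figure stands a barrier that comes to 37.2 kcal/mol above the complex of the two partners, in electronic energy at ωB97M-V/def2-TZVP//B3LYP-D3(BJ)/def2-SVP in the gas phase.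

How far have the three bonds changed there? The three forming and breaking bonds have made 33% of their change in bond order at the transition state, on average: by that measure (under 40% early, over 60% late) it is early; where it lies on the way, in per cent of the stretch, is another measure.

The point at 51% of the stretch of the path in which the bonds change is not the path's end: its energy stands 81.1 kcal/mol above the minimum at the product end of the path. Across the step the calculation gives a -45.6 kcal/mol reaction energy between the minima at the two ends of the path, in electronic energy at B3LYP-D3(BJ)/def2-SVP in the gas phase.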